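`COc1ccc([C:2]2=[CH:3][C:6](=O)[C@H:7]2C#N)cc1`

From the drawing: C2 bears a para-methoxyphenyl group, C7 bears a cyano group and one hydrogen, C3 bears one hydrogen, and C6 carries the carbonyl oxygen. The step with its labels is `COc1ccc([C:2]2=[CH:3][C:6](=O)[C@H:7]2C#N)cc1>>COc1ccc(/[C:2]([CH:3]=[C:6]=O)=[CH:7]\C#N)cc1`. The step drawn here, read from left to right, is an electrocyclic ring opening of a cyclobutenone to a vinylketene. On the left stands a cyclobutenone, with a four-membered ring made only of carbon atoms beside the benzene ring of the aryl group. In that four-membered ring, the double bond lies between C2 and C3, and C6 sits between C3 and C7. C7 is the drawn stereocentre, joined to the carbonyl carbon through C6-C7. On the right stands an open-chain vinylketene, and the benzene ring is the one ring left in it. C6-C7 breaks, and that is the one connection between atoms that goes. No new pair of atoms is joined on the product side: the new bonding lies between atoms that were already neighbours. C3-C6 rises to a double bond, so C6 is now double-bonded to both C3 and its oxygen, which makes up the ketene unit. C2-C7 rises to a double bond, with the aryl group at C2 and the cyano group at C7, and the drawing puts those two groups on the same side of it. C2-C3 drops to a single bond, so C3 is the link between that alkene and the ketene unit. C7 is doubly bonded on the right, and its stereocentre is gone. All energies are electronic energies in the gas phase; by reaction energy is meant the difference between the minima at the two ends of the path; only the level of the energy changes: the geometries are those of B3LYP-D3(BJ)/def2-SVP. This step's reaction energy is -2.4 kcal/mol at B3LYP-D3(BJ)/def2-SVP and -0.7 kcal/mol at ωB97M-V/def2-TZVP, a shift of +1.7 kcal/mol. Among the 127 steps counted for this class, the shift has a median of +3.3 kcal/mol, eight of ten from +1.9 kcal/mol to +5.0 kcal/mol; this step, one of those counted, lies under that span. For a further step of this class, add 3.3 kcal/mol to the value at B3LYP-D3(BJ)/def2-SVP, and the result estimates its reaction energy at ωB97M-V/def2-TZVP, allowing 1.7 kcal/mol, that span's farthest reach from its median; what the margin covers is the shift's spread among the counted steps, not the error of either level. This step by the rule: -2.4 kcal/mol plus 3.3 kcal/mol comes to 0.9 kcal/mol; at ωB97M-V/def2-TZVP the calculation gives -0.7 kcal/mol; the difference, 1.6 kcal/mol, is inside the margin; since the margin is the span's longer side, a step beyond the end nearer the median can still lie inside it.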